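Given `c1ccc(C[S:4][O:7][CH2:1][C:9]#[CH:8])cc1>>c1ccc(C[S@:4]([CH:8]=[C:9]=[CH2:1])=[O:7])cc1`, which bonds have to be made and broken, and what does each side of the step consist of? The step drawn here, read from left to right, is a [2,3]-sigmatropic rearrangement of a propargylic sulfenate to an allenyl sulfoxide. C8-S4 has to be made and C1-O7 has to be broken. The molecule on the left, `[CH:8]#[C:9][CH2:1][O:7][S:4]Cc1ccccc1`, is an open chain with a benzene ring at one end and a terminal alkyne at the other. Its chain runs from a benzyl group to S4, from S4 by a single bond to O7, from O7 to the methylene carbon C1, and from C1 to C9, which is joined by a triple bond to C8. C8 is the alkyne end and carries one hydrogen. S4 has two neighbours here, the benzylic carbon and O7. The molecule on the right, `[CH2:1]=[C:9]=[CH:8][S@:4](=[O:7])Cc1ccccc1`, has sulfur as its hub, with three neighbours: the benzylic carbon, O7 and C8. O7 stands on sulfur alone, and O7-S4 rises to a double bond. The three carbons form an allene: C8-C9, a triple bond on the left, is a double bond here, and C9-C1 rises to a double bond. C1, with two hydrogens, is the free end of the allene; C8, with one hydrogen, is the end bonded to S4; C9 is the middle carbon and bears no hydrogen. S4 is drawn as a stereocentre with a defined configuration. One set of geometries, optimised at B3LYP-D3(BJ)/def2-SVP, serves both levels; by reaction energy is meant the difference between the reactant and the product, each at its lowest located minimum; the comparison is of electronic energies in the gas phase. At B3LYP-D3(BJ)/def2-SVP this step's reaction energy is 2.3 kcal/mol; at B3LYP-D3(BJ)/def2-TZVP it is -9.2 kcal/mol; that is a shift of -11.5 kcal/mol; the reaction energy's sign turns between the two levels. Among the 89 steps counted for this class, shifts run from -12.8 kcal/mol to -11.3 kcal/mol in eight cases of ten, with a median of -11.8 kcal/mol; this step is among those counted and lies inside that span. On a further step of the class, take 11.8 kcal/mol off its reaction energy at B3LYP-D3(BJ)/def2-SVP to estimate the one at B3LYP-D3(BJ)/def2-TZVP, give or take 1.0 kcal/mol (how far the span above reaches from its median); that margin is on the change of level alone. For this step the rule yields 2.3 kcal/mol less 11.8 kcal/mol, that is -9.5 kcal/mol, where B3LYP-D3(BJ)/def2-TZVP gives -9.2 kcal/mol; 0.3 kcal/mol apart, inside the margin.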